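I start at the reactant end, with the two partners exactly as drawn. The reaction as drawn is `CCC(=O)[N-:6][N+:1](C)=[CH2:4].NC(=O)[CH:7]=[CH2:3]>>CCC(=O)[N:6]1[N:1](C)[CH2:4][CH2:3][C@H:7]1C(N)=O`. As drawn, from left to right, this step is a 1,3-dipolar cycloaddition of an azomethine imine to an alkene.

I read the atoms one at a time. In `CCC(=O)[N-:6][N+:1](C)=[CH2:4]`, N6 carries the negative formal charge and the propanoyl group. N1 carries the positive formal charge and a methyl group. N1 is bonded to N6 and double-bonded to C4, a methylene end. The dipole is therefore the chain N6, N1, C4, with N1 in the middle. The other partner is `NC(=O)[CH:7]=[CH2:3]`. C3 is its methylene end, and C7 carries the carbamoyl group and one hydrogen.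

Now the bonds. Each end of the chain meets one end of the alkene, so a ring closes. Two bonds must form. C4-C3 joins the two methylene ends. N6-C7 joins the negatively charged nitrogen to the carbon with the carbamoyl group. C4-N1 drops to a single bond. C3-C7 drops to a single bond. The methyl group stays on N1, and the carbamoyl group stays on C7. The product is `CCC(=O)[N:6]1[N:1](C)[CH2:4][CH2:3][C@H:7]1C(N)=O`. It holds a five-membered ring with two nitrogens side by side, and it carries no formal charges.

I fix my terms now. What follows is electronic energy at B3LYP-D3(BJ)/def2-SVP in the gas phase, with each barrier counted from the complex of the two partners, wherever nothing else is named. Also, by bond order is meant the Wiberg bond order in the IAO basis, by charge the IAO charge.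

My eyes go to C4 and C3, and to N6 and C7. 3% into the stretch of the path in which the bonds change, the electronic energy at B3LYP-D3(BJ)/def2-SVP in the gas phase stands at 1.1 kcal/mol above the complex of the two partners; C4-C3 is 2.74 Å long (bond order 0.10), N6-C7 is 2.54 Å long (0.08).

Where does the transition state lie? The transition state is reached at 31% of the stretch of the path in which the bonds change.

How high does it stand? The climb comes out as a 3.1 kcal/mol barrier at B3LYP-D3(BJ)/def2-SVP in the gas phase, in electronic energy, above the complex of the two partners. Beside that I set a 6.2 kcal/mol barrier at ωB97M-V/def2-TZVP//B3LYP-D3(BJ)/def2-SVP in the gas phase, in electronic energy, above the complex of the two partners.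

Is the transition state early or late? Early or late is judged here by the bond orders: on average the two forming bonds have come 23% of their way at the transition state (early under 40%, late over 60%), which makes it early; the place on the way, in per cent of the stretch, is a second measure. The transition state is endo, and the carbonyl of the carbamoyl group lies s-cis to the reacting C3-C7 double bond. The path has a single stage.

I turn back to C4-C3 and N6-C7. 97% into the stretch of the path in which the bonds change, the electronic energy at B3LYP-D3(BJ)/def2-SVP in the gas phase stands at 38.0 kcal/mol below the complex of the two partners; C4-C3 is 1.56 Å long (bond order 0.97), N6-C7 is 1.67 Å long (0.85). The path goes on beyond the point at 97% of that stretch: the energy there is still 15.0 kcal/mol above the minimum at the product end of the path. The calculation gives a reaction energy of -53.0 kcal/mol at B3LYP-D3(BJ)/def2-SVP in the gas phase, in electronic energy, between the minima at the two ends of the path.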